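Here is the structure you have in front of you: `Cc1c[cH:6][c:9]2c(c1)nc(C)[c:4]([C@H](OC(C)(C)C)[C:8](=O)O)[c:7]2-[c:3]1[cH:2]ccc2ccc[n:10][c:5]21`. Put your finger on the methyl group at the far end of the first quinoline. Walk around that outer ring, past the carbon holding H6, and you arrive at C9, then at C7. From C7 the bond C7-C3 runs out to a second quinoline, whose ring nitrogen N10 is bonded to C5. Now step the other way from C7 and you meet C4. Its side chain carries a tert-butoxy group and the carboxylic acid carbon C8. What motion are you looking at? What happens here is the passage of two linked aromatic rings through a common plane. Which atoms stand around that bond? Around C7-C3, C5 belongs to a fused ring, C2 bears a hydrogen, C9 belongs to a fused ring and C4 bears a branched alkyl carbon. Behind energies and geometries stands the neural network potential OrbMol v2.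

The forecaster read this compound as a hindered binaphthyl, with every position flanking C7-C3 occupied except C2. At the start, the forecaster reasoned, the two ring systems had to sit nearly perpendicular to avoid all these contacts, departing from that angle only a little as the acid reached towards the lone pair of N10 for a hydrogen bond. In the flat form of the anti-like passage, H6 was expected to meet H2 in a tight but familiar clash, while the crowded side chain on C4 squeezed past C5 and N10. The forecaster judged that second contact softer than in a true binaphthyl, as N10 offered a lone pair instead of a peri hydrogen, though the substituent remained a branched carbon that had to turn its hydrogen inward. Buckling rings and a bending C7-C3 bond were taken to relieve the strain, and the loss or distortion of any hydrogen bond to N10 was counted as an added cost. Weighing all of this, the forecaster settled on a high barrier, enough to keep the atropisomers apart.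

What did the calculation find? The twist about C7-C3 runs from about 75° in the first minimum to 8° at the transition state and to about 70° in the second minimum. The guess for the twist at the start, 83°, lay about 8° too wide. Which way does the molecule go through? At the saddle point C9 faces C2 and C4 faces C5. The torsion C9-C7-C3-C5 measures -167° at the saddle. On the edge where C9 faces C2, the closest contact at the transition state is H6···H2 at 1.83 Å. Where C4 passes C5, C8···N10 closes to 2.50 Å in the transition structure. The potential was fitted to ωB97M-V/def2-TZVPD. C7-C3 runs from 1.49 Å through 1.51 Å at the saddle to 1.49 Å, and the angle C7-C3-C5 is 120° in the first minimum, 126° at the transition state and 121° in the second minimum. What does the passage cost you? Gas-phase electronic energy is meant, measured from the first minimum. The path crosses a saddle point 33.0 kcal/mol above the start. The barrier belongs to a single starting conformer. On the barrier the forecaster named 30.0 kcal/mol, which is 3.0 kcal/mol too low. The end lies 1.8 kcal/mol above the start, and from there you face a return barrier of 31.2 kcal/mol. One limit remains for you to keep in mind. The passage with C9 facing C5 was not computed.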